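In `O=[C:2]=[CH2:3].FC=[C:7]=[O:4]>>O=[C:2]1[CH2:3]/[C:7](=C/F)[O:4]1`, the left side holds two chains of carbon, carbon and oxygen. In the first molecule, C2 carries its oxygen and is joined to C3, a methylene end with two hydrogens. In the second, C7 carries O4 and is joined to a carbon that bears one fluorine and one hydrogen. The fluorine therefore sits next to a reacting atom, and it stands on none of the four labelled atoms.

What must change to reach the right side? C3-C7 forms, and C2-O4 forms. C3-C2 drops to a single bond, and C7-O4 drops to a single bond. The four labelled atoms now make a ring of four atoms. Outside that ring, C2 keeps its own oxygen as a carbonyl group, and C7 holds the fluorine-bearing carbon through a double bond.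

As drawn, from left to right, this step is a [2+2] cycloaddition of two ketenes to a 4-alkylidene beta-lactone (the diketene type).

The saddle point and the minima on both sides were optimised at B3LYP-D3(BJ)/def2-SVP, and every other level enters as a single point on those structures. How high is this saddle point, and how far does its number differ from one level to another?

What follows is electronic energy at B3LYP-D3(BJ)/def2-SVP in the gas phase wherever nothing else is named, with each barrier counted from the separated molecules. Where the structures were optimised, the two ketenes face a barrier of 10.7 kcal/mol in electronic energy above the separated molecules at B3LYP-D3(BJ)/def2-SVP in the gas phase.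

What do the single points give for the same saddle point? The first one yields a barrier of 8.7 kcal/mol in electronic energy above the separated molecules at B3LYP-D3(BJ)/6-31G(d)//B3LYP-D3(BJ)/def2-SVP in the gas phase. The second brings a barrier of 7.3 kcal/mol in electronic energy above the separated molecules at PBE0-D3(BJ)/def2-SVP//B3LYP-D3(BJ)/def2-SVP in the gas phase. Its companion with the other basis set yields a barrier of 6.7 kcal/mol in electronic energy above the separated molecules at PBE0-D3(BJ)/def2-TZVP//B3LYP-D3(BJ)/def2-SVP in the gas phase. The next entry is a barrier of 12.2 kcal/mol in electronic energy above the separated molecules at M06-2X/6-311+G(d,p)//B3LYP-D3(BJ)/def2-SVP in the gas phase. The series closes with a barrier of 12.6 kcal/mol in electronic energy above the separated molecules at ωB97X-D/def2-TZVP//B3LYP-D3(BJ)/def2-SVP in the gas phase.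

What about the ring on the right, set against the two ketenes? The step starts from a -38.1 kcal/mol reaction energy in electronic energy between the separate, relaxed molecules of the two sides at B3LYP-D3(BJ)/def2-SVP in the gas phase. The first single point assigns it a -40.4 kcal/mol reaction energy in electronic energy between the separate, relaxed molecules of the two sides at B3LYP-D3(BJ)/6-31G(d)//B3LYP-D3(BJ)/def2-SVP in the gas phase. The second assigns a -46.3 kcal/mol reaction energy in electronic energy between the separate, relaxed molecules of the two sides at PBE0-D3(BJ)/def2-SVP//B3LYP-D3(BJ)/def2-SVP in the gas phase. The third brings a -42.1 kcal/mol reaction energy in electronic energy between the separate, relaxed molecules of the two sides at PBE0-D3(BJ)/def2-TZVP//B3LYP-D3(BJ)/def2-SVP in the gas phase. The fourth brings a -36.8 kcal/mol reaction energy in electronic energy between the separate, relaxed molecules of the two sides at M06-2X/6-311+G(d,p)//B3LYP-D3(BJ)/def2-SVP in the gas phase. The fifth assigns a -37.7 kcal/mol reaction energy in electronic energy between the separate, relaxed molecules of the two sides at ωB97X-D/def2-TZVP//B3LYP-D3(BJ)/def2-SVP in the gas phase.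

How large is each shift of the barrier, then, counted against the level of the optimisation? For the first single point, going from B3LYP-D3(BJ)/def2-SVP to B3LYP-D3(BJ)/6-31G(d)//B3LYP-D3(BJ)/def2-SVP, in electronic energy in the gas phase, lowers the barrier, counted from the separated molecules, by 2.0 kcal/mol. For the second, going from B3LYP-D3(BJ)/def2-SVP to PBE0-D3(BJ)/def2-SVP//B3LYP-D3(BJ)/def2-SVP, in electronic energy in the gas phase, lowers the barrier, counted from the separated molecules, by 3.4 kcal/mol. For the third, going from B3LYP-D3(BJ)/def2-SVP to PBE0-D3(BJ)/def2-TZVP//B3LYP-D3(BJ)/def2-SVP, in electronic energy in the gas phase, lowers the barrier, counted from the separated molecules, by 4.0 kcal/mol. For the fourth, going from B3LYP-D3(BJ)/def2-SVP to M06-2X/6-311+G(d,p)//B3LYP-D3(BJ)/def2-SVP, in electronic energy in the gas phase, raises the barrier, counted from the separated molecules, by 1.5 kcal/mol. For the fifth, going from B3LYP-D3(BJ)/def2-SVP to ωB97X-D/def2-TZVP//B3LYP-D3(BJ)/def2-SVP, in electronic energy in the gas phase, raises the barrier, counted from the separated molecules, by 1.9 kcal/mol.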